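`O=[C:5]1[O:1][C@@H:3]2[CH:11]=[CH:10][C@@:4]1(F)[CH:2]=[C:8]2C1CC1`

The bonds that have to break are C4-C5 and C3-O1 in `O=[C:5]1[O:1][C@@H:3]2[CH:11]=[CH:10][C@@:4]1(F)[CH:2]=[C:8]2C1CC1>>O=[C:5]=[O:1].F[c:4]1[cH:10][cH:11][cH:3][c:8](C2CC2)[cH:2]1`. As drawn, from left to right, this step is a retro-Diels-Alder loss of carbon dioxide from the bicyclic adduct of a 2-pyrone and an alkyne. No bond has to form between atoms that start unjoined. The reactant is a six-membered carbon ring, C3, C11, C10, C4, C2 and C8, with double bonds at C10-C11 and C2-C8. A two-atom bridge spans C3 and C4: O1 is bonded to C3, the carbonyl carbon C5 is bonded to C4, and O1 and C5 are bonded to each other. C3 bears a hydrogen, C4 a fluorine, C2 a hydrogen and C8 a cyclopropyl group. The bridge leaves as carbon dioxide, where O1-C5 gains double-bond character and C5 carries two double-bonded oxygens. The carbon ring becomes a benzene ring: C4-C10, C4-C2, C3-C11 and C3-C8 gain double-bond character, and C10-C11 and C2-C8 change from drawn double bonds to the same kind of ring bond. In that ring, C4 bears the fluorine and C3 its hydrogen, and C2 stands between C4 and the cyclopropyl carbon C8.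

The two barriers told here count from the reactant at its lowest located minimum; in this class one molecule passes through the saddle point; all at B3LYP-D3(BJ)/def2-SVP in the gas phase, the geometries and harmonic frequencies too. Zero-point energy is what a molecule's vibrations keep at absolute zero; a barrier takes in its change from starting point to saddle point. This step has an electronic barrier of 14.3 kcal/mol; with zero-point energy it stands at 12.7 kcal/mol: a correction of -1.6 kcal/mol. Counted over 356 of the class's steps, the correction has a median of -1.7 kcal/mol; the middle four fifths reach from -1.9 kcal/mol to -1.5 kcal/mol; the step told here lies inside that range. With 1.7 kcal/mol taken off, the electronic barrier met the barrier with zero-point energy within 0.2 kcal/mol in at least four of five counted steps; the same serves for a further step of the class. What the median correction gives here, 12.6 kcal/mol, misses the computed 12.7 kcal/mol by 0.1 kcal/mol: inside the margin.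

How often such an estimate holds was counted on some computed cases of the class; for further cases it may hold less often.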